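Faced with `[C@@H]12ON=C([C@H]2[C@@H](C[OH:1])C[C@H]1CO)c1ccc(C#N)cc1.C[C:5]([n+:4]1cn(C)cc1)=O.[O-:3]C(=O)C(C)C>>O=[C:5]([O:1]C[C@H]1C[C@@H](CO)[C@H]2ON=C([C@H]21)c1ccc(C#N)cc1)C.C(C)(C)C([OH:3])=O.[n:4]1ccn(c1)C`, the forecaster thought that the acetyl methylimidazolium should be very electrophilic. The forecaster was given the drawings, the bonds that change, the method and the questions, and no number. The drawing shows an acyl transfer from an acyl imidazolium ion to an alcohol, with a carboxylate taking the proton.

The forecaster reasoned that N4 had no lone pair to donate and that C5-N4 would be long and weak for an amide-type linkage. It judged the departing methylimidazole an excellent leaving group. The reactants were expected to lie as a tightly bound ion pair in the gas phase with the carboxylate against the cationic ring. The forecaster thought that this pair would have to be reorganised. The step should run strongly downhill because it neutralises the charges and forms a stable ester. From all this the forecaster inferred its value for the barrier.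

The forecaster reasoned that alkoxide character on O1 would be stabilised by the cationic acyl centre next to it. The proton should therefore sit close to O3 at the saddle point, since the oxygen would need to become nucleophilic to attack C5. C5-N4 should lengthen at the saddle point as C5 pyramidalises, but it should remain unbroken, since the leaving group should depart mainly after the new carbon-oxygen bond has largely formed.

Behind both energies and geometries stands OrbMol v2, a neural network potential. The potential mimics ωB97M-V/def2-TZVPD. Electronic energies were corrected by a small network taught on related steps at the potential's target DFT level. Gas-phase electronic energy is meant, measured from the reactant-side minimum; at the reactant end the molecules lie together as one complex. Over the whole step the energy balance is a -25.8 kcal/mol reaction energy from the first minimum to the last, with the products still together as one complex. This step has a 6.8 kcal/mol barrier; the blind forecast of 11.0 kcal/mol for the barrier ended up 4.2 kcal/mol too high. A single conformer and arrangement of the partners was followed, and a lower one is not ruled out.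

Now the transition state itself, set beside the two sides of the reaction. Wiberg bond orders come from GFN2-xTB. On the acetyl side, the new bond between O1 and C5 shows O1-C5 of length 1.87 Å in the transition structure and a bond order of 0.41 for O1-C5. The acetylated product carries an O1-C5 length of 1.36 Å at the end of the path.

Attention moves to the proton H1. In the reactant it sits on O1, with an O1-H1 distance of 1.00 Å at the path's start. The transition state has an O1-H1 distance of 1.21 Å at the transition state and a bond order of 0.42 for O1-H1. In the carboxylic acid product, O3 and H1 show an H1-O3 length of 0.98 Å at the path's end. The saddle point gives this pair a bond order of 0.42 for H1-O3 at the saddle point. Their distance there is an H1-O3 distance of 1.22 Å at the saddle, and the guess of 1.15 Å for H1-O3 turned out 0.07 Å too short.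

The leaving nitrogen N4 remains. C5 and N4 are bonded in the reactant, with C5-N4 at 1.45 Å in the path's first minimum. The transition state gives this bond a bond order of 0.81 for C5-N4 at the transition state. It also shows C5-N4 at 1.52 Å at the saddle point, and the forecast of 1.65 Å for C5-N4 turned out 0.13 Å too long. Electronic energies include no zero-point energy, and a hydrogen moves in this step. At the end of this path the imidazole has left the carbon; a shallow tetrahedral adduct on the way is not ruled out at the reference level.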